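Start with what you can read off the drawing. Here are the two partners: `C[N+:7](=[CH2:1])[N-:2]C(=O)C(F)(F)F` and `C[C:8]#[C:9]c1ccco1`. In the first, N7 stands in the middle of a chain of three atoms and carries a formal plus charge and a methyl group. One neighbour of N7 is C1, a methylene end joined to it by a double bond. The other neighbour is N2, which carries the formal minus charge and the trifluoroacetyl group. In the second partner, look at the triple bond between C8 and C9. C8 carries a methyl group and C9 carries a furan ring.

What has to happen? The two ends of the chain are C1 and N2, and each of them must find a carbon of the triple bond. The drawing alone ties neither end to either carbon, so there is a fork.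

Here is path 2: `C[N+:7](=[CH2:1])[N-:2]C(=O)C(F)(F)F.C[C:8]#[C:9]c1ccco1>>C[N:7]1[CH2:1][C:9](c2ccco2)=[C:8](C)[N:2]1C(=O)C(F)(F)F`. C1-C9 forms, and the methylene end meets the carbon with the furan ring. N2-C8 forms, and the nitrogen with the trifluoroacetyl group meets the carbon with the methyl group.

Here is path 1: `C[N+:7](=[CH2:1])[N-:2]C(=O)C(F)(F)F.C[C:8]#[C:9]c1ccco1>>C[N:7]1[CH2:1][C:8](C)=[C:9](c2ccco2)[N:2]1C(=O)C(F)(F)F`. C1-C8 forms and N2-C9 forms, so each end of the chain takes the other partner. The furan ring now stands on the carbon joined to N2.

On either path, C1-N7 drops to a single bond and C8-C9 drops to a double bond. Either way the product holds a new five-membered ring. The two products differ in where the methyl group and the furan ring sit.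

That leaves you with three open questions. What does each transition state look like in its new bonds? How high is each barrier? Which features set the two transition states apart?

Take path 2 and its two new bonds. You need a measure for them: by bond order is meant the Wiberg bond order in the IAO basis, at B3LYP-D3(BJ)/def2-SVP. In the calculation, C1-C9 has made 37% of its change in bond order at the transition state of path 2, and N2-C8 has made 18% of its change in bond order.

Now put path 1 through the same test. The computed structure has this: C1-C8 has made 38% of its change in bond order at the transition state of path 1, and N2-C9 has made 12% of its change in bond order.

Now the energies. The setting, unless another is named: electronic energy, ωB97M-V/def2-TZVP//B3LYP-D3(BJ)/def2-SVP, the gas phase, with a barrier measured from the separated molecules.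

How high are the two barriers? From path 2 to path 1 the barrier in electronic energy above the separated molecules at ωB97M-V/def2-TZVP//B3LYP-D3(BJ)/def2-SVP in the gas phase goes up by 3.6 kcal/mol, from 10.2 kcal/mol to 13.8 kcal/mol. With those two numbers in front of you, path 2 is favoured over path 1, of the paths computed.

And the two products? The reaction energy in electronic energy between the separate, relaxed molecules of the two sides at ωB97M-V/def2-TZVP//B3LYP-D3(BJ)/def2-SVP in the gas phase on path 2, -59.4 kcal/mol, is lower than that on path 1, -56.8 kcal/mol.

Now turn to the transition states themselves, one question at a time. Where do they stand along the way from the partners to the ring? The transition state is early in both paths.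

Has one path gone further overall with its pair of new bonds? The mean share of their change in bond order that the two forming bonds have made at the transition state of path 2, 27%, and that at the transition state of path 1, 25%, are about the same.

Which bond of each pair has come further? C1-C9 is further along than N2-C8 at the transition state of path 2, and at the transition state of path 1, N2-C9 is less advanced than C1-C8.

How evenly is the bond making shared within each pair? The synchronicity at the transition state of path 2, 0.67, is larger than that at the transition state of path 1, 0.46.

Last, here is a second pair of barriers to set beside the pair you have just seen: the barrier in electronic energy above the separated molecules at B3LYP-D3(BJ)/def2-SVP in the gas phase on path 1, 6.0 kcal/mol, is higher than that on path 2, 4.6 kcal/mol.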